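The question asks how high the barrier of the step `COC(=O)O[C:7]1=[CH:1][C@H:4](C)[O:8][C:6](=O)[CH2:2]1>>COC(=O)O[C:7](/[CH:1]=[CH:4]\C)=[CH2:2].O=[C:6]=[O:8]` stands and what its transition state looks like. Seeing these structures, the forecaster reasoned that the ring should split at its two breaking bonds in a single movement.

The structures can be read as follows. The reactant is a six-membered ring. Going round it, C7 carries the oxygen of the methyl carbonate group and is double-bonded to C1. C1 is joined to C4, which bears a methyl group and the ring oxygen O8. O8 is joined to the carbonyl carbon C6, and the methylene carbon C2 links C6 back to C7. Two bonds break, C2-C6 and C4-O8. C6 and O8 leave with the carbonyl oxygen as carbon dioxide, and O8-C6 rises to a double bond. The four remaining carbons form a diene. In it, C2-C7 and C1-C4 rise to double bonds, and C7-C1 drops to a single bond. The carbonate group stays on C7, and the methyl group stays on C4. As drawn, from left to right, this step is a retro-hetero-Diels-Alder loss of carbon dioxide from a 3,6-dihydro-2-pyranone to a diene.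

The forecaster thought that the methyl group on C4 should assist the breaking of C4-O8. C2-C6 was expected to be longer than a normal bond. The forecaster concluded that both bonds should be well extended at the transition state, with C2-C6 the longer of the two. The forecaster pictured a central transition state. The forecaster reasoned that two sigma bonds would have to be substantially broken before the new pi systems were established, and it concluded that this cost should fix the height of the barrier.

The lengths of the two breaking bonds are the first thing to examine. In the reactant ring the calculation has C2-C6 measuring 1.52 Å at the reactant end of the path. The optimised saddle point has C2-C6 measuring 1.75 Å at the transition state, and the forecast of 2.25 Å for C2-C6 came out 0.50 Å too long. Turning to the carbon-oxygen bond, the structures give C4-O8 measuring 1.44 Å at the reactant end of the path and C4-O8 measuring 2.26 Å at the transition state. The forecast of 2.05 Å for C4-O8 came out 0.21 Å too short. This saddle point has a single imaginary frequency of 471i cm-1. C2-C6 makes up 51% of the stretching of the two breaking bonds in the imaginary mode, and C4-O8 makes up 49% of the stretching of the two breaking bonds in the imaginary mode.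

How far has each bond come? For this question, by bond order is meant the Wiberg bond order in the IAO basis, by charge the IAO charge, at B3LYP-D3(BJ)/def2-SVP. The two breaking bonds appear in the computed structure with C2-C6 with a bond order of 0.64 at the transition state and C4-O8 with a bond order of 0.22. Around the carbon frame stand C2-C7 with a bond order of 1.24, C1-C4 with a bond order of 1.48 and C7-C1 with a bond order of 1.37. In the leaving carbon dioxide unit the structure has O8-C6 with a bond order of 1.52. Set side by side, the bond order of C4-O8 at the transition state, 0.22, is smaller than that of C2-C6, 0.64. C2-C6 stands at 33% of its change in bond order at the transition state, and C4-O8 stands at 75% of its change in bond order. On average the two breaking bonds stand at 54% of their change in bond order. The blind forecast that the transition state would be central holds: the transition state is central. As to the sequence, along the path C2-C6 lags behind C4-O8. The path runs in one stage.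

What happens to the charges on the atoms of the leaving unit? The oxygen carries O8 with a charge of -0.34 e at the reactant end of the path and O8 with a charge of -0.47 e at the transition state. Its carbon partner carries C6 with a charge of 0.52 e at the reactant end of the path and C6 with a charge of 0.53 e at the transition state.

The energies are the remaining part of the answer. For them, barriers are counted from the reactant at its lowest located minimum; unless something else is named they are given in free energy (harmonic, 1 atm), in the gas phase, at ωB97M-V/def2-TZVP//B3LYP-D3(BJ)/def2-SVP. Between the two ends of the step the calculation has a reaction energy in free energy (harmonic, 1 atm) between the separate, relaxed molecules of the two sides at ωB97M-V/def2-TZVP//B3LYP-D3(BJ)/def2-SVP in the gas phase that comes to -9.1 kcal/mol. What do continuum surroundings do to the climb? Going from the gas phase to the SMD (solvation model based on density) continuum model of toluene at B3LYP-D3(BJ)/def2-SVP, in electronic energy, lowers the barrier, counted from the reactant at its lowest located minimum, by 1.2 kcal/mol. Going from the gas phase to the SMD (solvation model based on density) continuum model of acetonitrile at B3LYP-D3(BJ)/def2-SVP, in electronic energy, lowers the barrier, counted from the reactant at its lowest located minimum, by 2.7 kcal/mol.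

How high, then, is the barrier itself? Keeping the structures of the saddle point and of the minima on both sides as B3LYP-D3(BJ)/def2-SVP gave them, the barrier in free energy (harmonic, 1 atm) above the reactant at its lowest located minimum in the gas phase is 38.6 kcal/mol at B3LYP-D3(BJ)/def2-SVP, 35.9 kcal/mol at B3LYP-D3(BJ)/def2-TZVP, 46.2 kcal/mol at ωB97X-D/def2-SVP, 43.5 kcal/mol at ωB97X-D/def2-TZVP and 45.0 kcal/mol at ωB97M-V/def2-TZVP. The blind forecast of 37.0 kcal/mol for the barrier in free energy (harmonic, 1 atm) above the reactant at its lowest located minimum at ωB97M-V/def2-TZVP//B3LYP-D3(BJ)/def2-SVP in the gas phase came out 8.0 kcal/mol too low.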